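`C[C@H:4]1[C:5](=[O:2])[CH2:6][CH:3]=[C:1]1c1ccc(Cl)cc1>>C/[CH:4]=[C:1](\c1ccc(Cl)cc1)[CH:3]=[CH2:6].[C-:5]#[O+:2]`

`C[C@H:4]1[C:5](=[O:2])[CH2:6][CH:3]=[C:1]1C(F)(F)F>>C/[CH:4]=[C:1](\C(F)(F)F)[CH:3]=[CH2:6].[C-:5]#[O+:2]`

Read from left to right, both reactions drawn here are of one class: each is a cheletropic loss of carbon monoxide from a cyclic ketone to a diene.

What stays the same in both reactions is the ring and the way it comes apart. The 4-chlorophenyl member and the trifluoromethyl member each start from a five-membered ring with one ketone group. In that ring, the carbonyl carbon C5 carries O2 and is bonded to C4 and C6. C4 bears a methyl group and one hydrogen, and C6 is a methylene carbon. C3 and C1 share the double bond of the ring, and C1 is bonded to C4. In both members the bonds C4-C5 and C6-C5 break, and no bond between separate atoms is drawn as forming. C4-C1 rises to a double bond, C3-C6 rises to a double bond, and C1-C3 drops to a single bond. The C5-O2 bond is drawn double in the ketone and triple in carbon monoxide.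

The one group that is changed stands on C1: a 4-chlorophenyl group in one member, a trifluoromethyl group in the other. C1 keeps its three neighbours and is next to C4, which loses its bond to C5. The products are carbon monoxide and an open-chain diene, with the changed group on the inner carbon C1, the methyl group on the end carbon C4, and C6 as the methylene end.

A barrier means, for both members, the height above the reactant at its lowest located minimum; no structure is optimised anew in the solvent model: the geometries are the gas-phase ones; every barrier below is an electronic energy at B3LYP-D3(BJ)/def2-SVP; no lower barrier is named where the two lie within 1.0 kcal/mol.

The barriers in the gas phase are 53.6 kcal/mol for the 4-chlorophenyl member and 52.1 kcal/mol for the trifluoromethyl member: the two lie 1.5 kcal/mol apart, and the trifluoromethyl member has the lower barrier.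

The 4-chlorophenyl member's barrier stands at 54.8 kcal/mol and the trifluoromethyl member's at 53.2 kcal/mol in a conductor-like polarizable continuum model of toluene; the gap is 1.6 kcal/mol, and the lower barrier is the trifluoromethyl member's.

From the gas phase to the conductor-like model of toluene the 4-chlorophenyl member's barrier moves by +1.2 kcal/mol and the trifluoromethyl member's by +1.1 kcal/mol; with its sign, as the trifluoromethyl member's barrier less the 4-chlorophenyl member's, the gap reads -1.5 kcal/mol and then -1.6 kcal/mol: a move of 0.1 kcal/mol.

Across 320 counted pairs of 264 reactions in this class, the sizes of the moves have these medians: 1.1 kcal/mol for a barrier, 0.1 kcal/mol for a gap; for eight of ten gaps the move is 0.3 kcal/mol or less; of the 131 pairs whose gap is called in the gas phase, the order in the conductor-like model of toluene is the same in 122, the reverse in none and too close to call in 9; the count takes in this pair too.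

Turning to a further pair of the class, the estimate of the gap in the conductor-like model of toluene is the gap in the gas phase, to within 0.3 kcal/mol in eight cases of ten; the barriers themselves move at least twice as far: 1.1 kcal/mol in the median against 0.1 kcal/mol; how true the continuum model is lies outside these numbers.

This pair's gap moves by 0.1 kcal/mol, within the allowance of 0.3 kcal/mol; the order of the two holds, with the trifluoromethyl member the lower in the gas phase as in the conductor-like model of toluene.

How often such an estimate holds was counted on some computed cases of the class; for further cases it may hold less often.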